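The groups at the reacting atoms can be read straight off the drawing: `C/[N+:4]([CH2-:6])=[CH:2]/C#N.[CH:5]#[CH:1]>>C[N:4]1[CH2:6][CH:1]=[CH:5][C@H:2]1C#N`. On the left stands the three-atom partner, `C/[N+:4]([CH2-:6])=[CH:2]/C#N`. Its carbon C2 bears a cyano group and one hydrogen, and a double bond joins it to N4. N4 carries the formal positive charge and a methyl group. The other carbon on N4, C6, is a methylene end with the formal negative charge, and it bears two hydrogens and no other group. Reading along the three atoms, then, the cyano group sits on one carbon end, the methyl group sits on the central nitrogen, and the other carbon end has hydrogen alone. The second partner, `[CH:5]#[CH:1]`, is acetylene: two carbons, C1 and C5, joined by a triple bond, each with one hydrogen and no other group.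

As drawn, from left to right, this step is a 1,3-dipolar cycloaddition of an azomethine ylide to an alkyne.

Now to the bonds, as a chemist would mark them on the drawing. Two new carbon-carbon bonds form. C2-C5 forms between the cyano-bearing carbon and one alkyne carbon, and C6-C1 forms between the methylene end and the other alkyne carbon. C5-C1 drops to a double bond. No atom leaves, and every hydrogen stays on the carbon that carried it.

The product is `C[N:4]1[CH2:6][CH:1]=[CH:5][C@H:2]1C#N`. It is a five-membered ring of one nitrogen and four carbons, and going round it one meets N4, C6, C1, C5, C2 and then N4 again. N4 has kept its methyl group, and it now has three single bonds and no formal charge. C6 is a ring methylene between N4 and C1. C1 and C5 each carry one hydrogen and share the ring's one double bond. C2 lies between N4 and C5, keeps its cyano group and its hydrogen, and is now a stereocentre. The product is neutral at every atom as drawn.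

The question for this step is how far C2-C5 and C6-C1 have come at the saddle point.

How far a bond has come means the share that it has made of its change in Wiberg bond order between the path's two ends; energies are electronic, at B3LYP-D3(BJ)/def2-SVP, in the gas phase, counted from the complex of the two partners. 5.4 kcal/mol is the barrier, -69.5 kcal/mol the reaction energy. At the saddle point C2-C5 measures 2.52 Å (bond order 0.21) and C6-C1 measures 2.34 Å (bond order 0.27). On the mean the two forming bonds have come 22% of their way at the saddle point; the 123 steps of its class computed alike show a median of 21%, eight of ten between 15% and 23%: this step lies at the upper edge of that span, within a point of its end. Cut in two at their median reaction energy, -67.2 kcal/mol, these steps part so: the more downhill half has its saddle points at a median of 19%, the other half at 22%: in this class the bonds have come less far at the saddle points of the more downhill steps; this step is of the more downhill half. Taken class by class, 87 classes computed alike: the classes' saddle points lie at a median of 27% in the third with the most downhill median reaction energies (-107.9 kcal/mol to -31.5 kcal/mol), 39% in the middle third, 51% in the third at the uphill end (-9.5 kcal/mol to +39.7 kcal/mol); this step's class, at -67.2 kcal/mol, belongs to the first third; for related steps textbooks know this direction, the more downhill the earlier the saddle point, as the Hammond postulate. A next step of this step's class has 6 points to allow for around the class's median: eight of ten or more of its steps keep within that; less far the more downhill that next step is.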